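`C[C@:8]12[CH:10]=[CH:4][C@H:2]([O:9][C:7]1=O)[CH:5]=[C:3]2CO>>C[c:8]1[cH:10][cH:4][cH:2][cH:5][c:3]1CO.O=[C:7]=[O:9]`

`CS[C:3]1=[CH:5][C@H:2]2[CH:4]=[CH:10][C@:8]1(C)[C:7](=O)[O:9]2>>CS[c:3]1[c:8](C)[cH:10][cH:4][cH:2][cH:5]1.O=[C:7]=[O:9]`

Each of the two reactions drawn here, read from left to right, is a retro-Diels-Alder loss of carbon dioxide from the bicyclic adduct of a 2-pyrone and an alkyne.

The single change between the two structures is the group on C3: the hydroxymethyl member carries a hydroxymethyl group there, bound through its carbon, and the methylthio member carries a methylthio group, bound through sulfur. The rest of the drawing is the same in both. Each reactant is a bridged bicyclic lactone with two carbon-carbon double bonds. Its bridgeheads are C8, which bears a methyl group, and C2, which bears a hydrogen. Three bridges join them: C10 and C4, doubly bonded to each other; C3 and C5, likewise doubly bonded; and the lactone unit of C7 and O9, with C7 attached to C8 and O9 attached to C2. In both reactions two bonds break, C8-C7 and C2-O9, and O9-C7 rises to a double bond. C7 departs with O9 and its carbonyl oxygen as carbon dioxide. The six carbons C8, C10, C4, C2, C5 and C3 remain as the benzene ring of the other product, which has the methyl group on C8 and the varied group on the adjacent C3. Neither breaking bond ends at C3; it stands next to C8, one end of the C8-C7 bond.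

Two barriers that lie 1.0 kcal/mol or less apart count as too close to call; both media use one set of geometries, optimised in the gas phase; the numbers compared are electronic energies at B3LYP-D3(BJ)/def2-SVP; for either member a barrier is the height above the reactant at its lowest located minimum.

The barriers in the gas phase are 14.0 kcal/mol for the hydroxymethyl member and 13.1 kcal/mol for the methylthio member; with 0.9 kcal/mol between the two, the barriers are too close to call.

For the hydroxymethyl member the barrier in a conductor-like polarizable continuum model of acetonitrile is 12.8 kcal/mol, for the methylthio member it is 11.5 kcal/mol, a gap of 1.3 kcal/mol with the methylthio member as the lower.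

From the gas phase to the conductor-like model of acetonitrile the hydroxymethyl member's barrier moves by -1.2 kcal/mol and the methylthio member's by -1.6 kcal/mol: the gap (the methylthio member's barrier less the hydroxymethyl member's) goes from -0.9 kcal/mol to -1.3 kcal/mol and so moves by 0.4 kcal/mol.

Over 329 counted pairs, made of 247 reactions of this class, a single barrier moves by a median of 1.0 kcal/mol, the gap of a pair by a median of 0.4 kcal/mol, signs left aside; eight of ten gaps stay within 0.7 kcal/mol; of the 129 pairs with a called gap in the gas phase the order is the same in the conductor-like model of acetonitrile for 109, the other way round for none and too close to call for 20; this pair is one of those counted.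

If a further pair of this class is in question, the gap in the conductor-like model of acetonitrile is usually found within 0.7 kcal/mol of the gap in the gas phase; against a gap's 0.4 kcal/mol, a barrier's own median move is 1.0 kcal/mol: twice as much or more; what is counted is what the change of medium does to a pair's gap, not the error of the continuum model.

This pair's gap moves by 0.4 kcal/mol, within the allowance of 0.7 kcal/mol; the order of the two is too close to call in the gas phase and called in the conductor-like model of acetonitrile, with the methylthio member the lower.

How often such an estimate holds was counted on some computed cases of the class; for further cases it may hold less often.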